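We start at the reactant end of the path, with two molecules on the board: `C1COB(C2CC2)O1` and `CC(=O)O`. The step we want to follow is `C1CO[B:4]([CH:2]2CC2)O1.C[C:9](=[O:7])[OH:6]>>C[C:9]([O:7][B:4]1OCCO1)=[O:6].C1C[CH2:2]1`. The step drawn here, read from left to right, is a protonolysis of a carbon-boron bond by a carboxylic acid through a six-membered ring.

Let us read the left side of the arrow. In the boron compound, B4 stands in a five-membered ring with two oxygen atoms, and its third bond goes to C2, a member of a three-membered carbon ring. In the acid, C9 carries a methyl group, a doubly bonded O7 and a singly bonded O6, and O6 carries H6.

Now the right side. The five-membered boron ring is there again, but B4 now holds O7, while C2 holds the former H6 in the three-membered carbon ring. Reading across the arrow, B4-O7 forms, C2-H6 forms, B4-C2 breaks and H6-O6 breaks. Around C9, O6-C9 rises to a double bond and C9-O7 drops to a single bond. What we want to learn is where along the path these changes happen and what the passage costs.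

We need two conventions on the board before any height goes up. Energies are given in electronic energy at B3LYP-D3(BJ)/def2-SVP in the gas phase, unless something else is named, and a barrier is counted from the complex of the two partners. By bond order is meant the Wiberg bond order in the IAO basis, by charge the IAO charge.

Now we look at B4 and O7, and then at C2 and H6. 2% into the stretch of the path in which the bonds change, the electronic energy at B3LYP-D3(BJ)/def2-SVP in the gas phase stands at 4.9 kcal/mol above the complex of the two partners; B4-O7 is 2.22 Å long (bond order 0.17), C2-H6 is 2.15 Å long (0.02), B4-C2 is 1.56 Å long (0.95), H6-O6 is 0.98 Å long (0.78).

Where does the transition state lie? The transition state lies at 63% of the stretch of the path in which the bonds change. How far have the bonds come there? The four forming and breaking bonds have made 56% of their change in bond order at the transition state, on average: by that measure (under 40% early, over 60% late) it is central; where it lies on the way, in per cent of the stretch, is another measure. The climb to that saddle point comes out as a 24.8 kcal/mol barrier in electronic energy above the complex of the two partners at B3LYP-D3(BJ)/def2-SVP in the gas phase. Beside it we write a 26.9 kcal/mol barrier in electronic energy above the complex of the two partners at ωB97M-V/def2-TZVP//B3LYP-D3(BJ)/def2-SVP in the gas phase.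

Back to the two bonds at boron. Do B4-O7 and B4-C2 change together, or one after the other? Along the path B4-O7 changes before B4-C2. And what about H6, passing between O6 and C2: do H6-O6 and C2-H6 change together, or one after the other? Along the path H6-O6 and C2-H6 change together. Along the path the bonds change in one stage.

We turn to C2 and B4 once more, with H6 and O6 beside them. 100% into the stretch of the path in which the bonds change, the electronic energy at B3LYP-D3(BJ)/def2-SVP in the gas phase stands at 8.7 kcal/mol above the complex of the two partners; B4-O7 is 1.40 Å long (bond order 0.98), C2-H6 is 1.08 Å long (0.85), B4-C2 is 2.44 Å long (0.09), H6-O6 is 1.95 Å long (0.03). The point at 100% of that stretch is not the path's end: its energy stands 22.3 kcal/mol above the minimum at the product end of the path. The calculation gives a reaction energy of -13.6 kcal/mol in electronic energy between the minima at the two ends of the path at B3LYP-D3(BJ)/def2-SVP in the gas phase.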